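Problem. Take the step `C/[C:2](=N/[CH2:4]N)[CH:5](C)C>>C[CH2:5]C.C[C:2]1=N[CH:4]1N`, in which one molecule gives two. Energies are given in electronic energy at B3LYP-D3/TZVP in the gas phase, unless something else is named, and a barrier is counted from the reactant as the data set optimised it on its own. Bond orders and charges are ours, at B3LYP-D3(BJ)/def2-SVP on the geometries of the RGD1 data set; the energies are that set's own, at B3LYP-D3/TZVP; the set assigned the saddle point to this reaction with a trained classifier, and it reports no path followed from it at a DFT level. How high is the barrier, and what are the lengths of the four changing bonds at the transition state?

Solution. I read the structures before anything else. In the reactant, C2 is the imine carbon: it carries a methyl group, the double bond to nitrogen, and the isopropyl carbon C5. The nitrogen is bonded to C4, which carries an amino group and the hydrogen H4. In the products, C5 holds the former H4 and has become the middle carbon of propane, while C2, the nitrogen and C4 make a three-membered ring that keeps the carbon-nitrogen double bond, the methyl group and the amino group.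

So the list of bonds is short. C5-C2 breaks and C4-H4 breaks; C5-H4 forms and C4-C2 forms. The reacting atoms C2, C5, H4 and C4 make a ring of four atoms at the transition state.

What does that ring look like in length? The calculation gives C5-H4 at 1.43 Å and C4-C2 at 2.34 Å and C4-H4 at 1.31 Å and C5-C2 at 2.60 Å at the transition state.

How far has each bond changed there? For the vocabulary: bond orders are Wiberg bond orders in the IAO basis and charges are IAO charges, at B3LYP-D3(BJ)/def2-SVP on the data set's geometries. On the two breaking bonds, C5-C2 has made 71% of its change in bond order at the transition state, and C4-H4 has made 47% of its change in bond order. On the two forming bonds, C5-H4 has made 47% of its change in bond order, and C4-C2 has made 19% of its change in bond order. The ring closure is the one to note: C5-C2 is further along than C4-C2 at the transition state, and C4-H4 is further along than C4-C2 at the transition state. In bond orders, the bond order of C4-C2 at the transition state, 0.19, is smaller than that of C5-H4, 0.45.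

How even is the whole change, and where does the saddle point sit between the two sides? The calculation gives a synchronicity of 0.81 at the transition state. For the average, on average the four forming and breaking bonds stand at 46% of their change in bond order at the transition state, and the saddle point is central.

Does the isopropyl carbon carry charge while it is held by two partial bonds? The calculation puts a charge of -0.19 e on C5 at the transition state and a charge of 0.13 e on H4.

Now the energies. What does it cost to reach this four-membered arrangement? The calculation gives a barrier of 83.7 kcal/mol in electronic energy at B3LYP-D3/TZVP in the gas phase (above the reactant as the data set optimised it on its own). Where do propane and the three-membered ring stand against the reactant? The calculation gives a 33.8 kcal/mol reaction energy in electronic energy at B3LYP-D3/TZVP in the gas phase (between the molecules of the two sides, each as the data set optimised it on its own). And for the way back, the calculation gives a reverse barrier of 49.9 kcal/mol in electronic energy at B3LYP-D3/TZVP in the gas phase (above the separate products, each as the data set optimised it on its own).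

The answer: a barrier of 83.7 kcal/mol in electronic energy at B3LYP-D3/TZVP in the gas phase (above the reactant as the data set optimised it on its own); C5-H4 at 1.43 Å and C4-C2 at 2.34 Å and C4-H4 at 1.31 Å and C5-C2 at 2.60 Å at the transition state.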